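What can be read off the drawings before any energy is known? The diene `[CH2:8]=[CH:3][C:5](=[CH2:1])C` carries a methyl group on C5, next to the methylene end C1; its other end, C8, is joined to C3. In the enal `O=C/[CH:6]=[CH:4]/C(F)(F)F` the aldehyde group sits on C6 and the trifluoromethyl group on C4. The product `C[C:5]1=[CH:3][CH2:8][C@H:4](C(F)(F)F)[C@@H:6](C=O)[CH2:1]1` is a six-membered ring. C8-C4 forms and C1-C6 forms. C3-C5 rises to a double bond, while C8-C3, C5-C1 and C4-C6 each drop to a single bond. At the saddle point the reacting atoms make a ring of six atoms, in the exo shape, with the aldehyde's carbonyl group s-cis to the reacting C4-C6 double bond.

How high should the climb be? The forecaster reasoned that two withdrawing groups on the enal, paired with a methyl-bearing diene, should pull the barrier below that of an unactivated pair. Against this it expected a cost from substituents on both alkene carbons, and it expected a further cost from the exo approach. For the reaction energy the forecaster argued that trading two pi bonds for two sigma bonds should release a good deal of energy.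

A number means nothing until its convention is fixed: barriers are counted from the separated molecules; unless something else is named they are given in electronic energy, in the gas phase, at ωB97M-V/def2-TZVP//B3LYP-D3(BJ)/def2-SVP. On that footing the saddle point stands as a 14.2 kcal/mol barrier in electronic energy above the separated molecules at ωB97M-V/def2-TZVP//B3LYP-D3(BJ)/def2-SVP in the gas phase. The blind forecast of 18.5 kcal/mol for the barrier in electronic energy above the separated molecules at ωB97M-V/def2-TZVP//B3LYP-D3(BJ)/def2-SVP in the gas phase was 4.3 kcal/mol too high. The product side closes with a reaction energy of -50.4 kcal/mol in electronic energy between the separate, relaxed molecules of the two sides at ωB97M-V/def2-TZVP//B3LYP-D3(BJ)/def2-SVP in the gas phase. On the energy of the whole step, the blind forecast of -37.0 kcal/mol for the reaction energy in electronic energy between the separate, relaxed molecules of the two sides at ωB97M-V/def2-TZVP//B3LYP-D3(BJ)/def2-SVP in the gas phase was 13.4 kcal/mol too high.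

Which kind of energy is meant, though? Vibrations come next: going from electronic energy to electronic energy with zero-point energy at B3LYP-D3(BJ)/def2-SVP in the gas phase raises the barrier, counted from the separated molecules, by 1.6 kcal/mol. The enthalpy of activation is the enthalpy of the transition state minus that of the starting point, thermal terms included. For this step, going from electronic energy to enthalpy at B3LYP-D3(BJ)/def2-SVP in the gas phase moves the barrier, counted from the separated molecules, by 0.9 kcal/mol, which counts as about the same. The free energy is another matter: going from electronic energy to free energy (harmonic, 1 atm) at B3LYP-D3(BJ)/def2-SVP in the gas phase raises the barrier, counted from the separated molecules, by 15.1 kcal/mol. With the low modes treated differently the calculation has a 29.8 kcal/mol barrier in free energy (low modes after Grimme, 1 atm) above the separated molecules at ωB97M-V/def2-TZVP//B3LYP-D3(BJ)/def2-SVP in the gas phase. With the standard state changed, the same saddle point appears as a 27.4 kcal/mol barrier in free energy (harmonic, 1 M) above the separated molecules at ωB97M-V/def2-TZVP//B3LYP-D3(BJ)/def2-SVP in the gas phase.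

And counted from where? The two partners can first form a complex, and from there the climb comes out as a 16.3 kcal/mol barrier in electronic energy above the complex of the two partners at ωB97M-V/def2-TZVP//B3LYP-D3(BJ)/def2-SVP in the gas phase. In free energy the same zero yields a 20.0 kcal/mol barrier in free energy (harmonic, 1 M) above the complex of the two partners at ωB97M-V/def2-TZVP//B3LYP-D3(BJ)/def2-SVP in the gas phase. How far apart do the two zeros lie at the level of the geometry? There, counted from the complex of the two partners the barrier in electronic energy at B3LYP-D3(BJ)/def2-SVP in the gas phase is 4.9 kcal/mol higher than counted from the separated molecules. The depth of the complex is no sharp number here: in a double-zeta basis close partners borrow each other's basis functions, and that lowers both the complex and the transition state by a few kcal/mol against the separated molecules.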